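What does the step drawn here make of its two molecules, bond by bond? The answer starts from the groups on the reacting atoms, as they stand in `C[C:1](C)=[S+:9][O-:3].COC[C:7](C(=O)OC)=[CH2:5]>>COC[C@:7]1(C(=O)OC)[C:1](C)(C)[S:9][O:3][CH2:5]1`. As drawn, from left to right, this step is a 1,3-dipolar cycloaddition of a sulfine (a thiocarbonyl oxide) to an alkene. In the sulfine, C1 carries two methyl groups and is double-bonded to S9; the formal positive charge stands on S9 and the formal negative charge on O3. In the alkene, C7 carries a methoxymethyl group and a methoxycarbonyl group, and C5, the other end of the double bond, is a methylene end with two hydrogens. On the right stands one molecule, and its drawing has no formal charge on any atom. C1-C7 is a new bond, joining the carbon with the two methyl groups to the carbon with the methoxycarbonyl group. O3-C5 is the second new bond, joining the oxygen of the sulfine to the methylene end. C1-S9 drops to a single bond, and C7-C5 drops to a single bond. The product's ring has five atoms: C1, S9, O3, C5 and C7. Neither carbon of the new C1-C7 bond carries a hydrogen, and C7 is drawn with one defined configuration. A reaction energy here is the product side's energy less the reactant side's, taken between the separate, relaxed molecules of the two sides; in this class two molecules become one; the level is B3LYP-D3(BJ)/def2-SVP in the gas phase, for geometries and harmonic frequencies too; each species counts as an ideal gas at 1 atm, 298.15 K. The electronic reaction energy of this step, -35.9 kcal/mol, becomes -16.3 kcal/mol in free energy: the correction amounts to +19.6 kcal/mol. By itself the entropy term is +16.1 kcal/mol: of two molecules' translation and rotation only one molecule's is left in the product; beside the entropy term stands +3.5 kcal/mol of zero-point energy and thermal enthalpy. Whatever the class, over 22,021 computed steps in which two molecules become one, the largest with 28 non-hydrogen atoms, around a median of +18.1 kcal/mol, four in five of the corrections lie from +16.1 kcal/mol to +19.7 kcal/mol; so a step of no known class is estimated by its electronic reaction energy plus 18.1 kcal/mol, with 2.0 kcal/mol as the margin. That margin comes from the classes counted, most of them cycloadditions, and does not hold for every class: many steps that join two molecules add only about 15 kcal/mol. Set apart as this class, 512 counted steps show a median correction of +18.6 kcal/mol, with +17.7 kcal/mol to +19.7 kcal/mol for four in five; the step told here stands inside that range. On a further step of the class the estimate of the reaction energy in free energy is its electronic reaction energy plus 18.6 kcal/mol, give or take 1.1 kcal/mol, as far as that range reaches from the median; the margins told here describe the correction's spread, not the reaction energy's accuracy. This step by the coarser rule: -17.8 kcal/mol, against -16.3 kcal/mol from the calculation, a gap of 1.5 kcal/mol, inside that rule's margin of 2.0 kcal/mol. By the class's median, -35.9 kcal/mol plus 18.6 kcal/mol, the estimate for this step is -17.3 kcal/mol: a gap of 1.0 kcal/mol to the computed -16.3 kcal/mol, inside the class's margin of 1.1 kcal/mol; here the class's rule comes nearer. A basis as small as def2-SVP describes oxidised sulfur poorly. With the geometries unchanged, a better level, ωB97M-V/def2-TZVP, gives this step an electronic reaction energy of -28.8 kcal/mol.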